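Imagine you are the forecaster: you see the structures, the bonds that change, the level and the medium, and you see no number from the calculation. Here is the step as drawn: `C[S@:5](=[O:4])[S:6][CH2:9]c1ccc(Cl)cc1>>C[S:5][OH:4].Clc1ccc([CH:9]=[S:6])cc1`. As drawn, from left to right, this step is a syn elimination of a thiosulfinate over five centres, giving a thiocarbonyl compound and a sulfenic acid.

Read the left side atom by atom. S5 carries the methyl group and the oxygen O4, and it is bonded to S6. S6 is bonded to C9, and C9 carries H9 and the para-chlorophenyl ring. What has to change? H9-O4 forms, H9-C9 breaks and S6-S5 breaks. On the right, C9-S6 has risen to a double bond and S5-O4 has dropped to a single bond. At the transition state, the reacting atoms O4, S5, S6, C9 and H9 form a ring of five atoms.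

What could the forecaster make of this? It pictured the oxygen reaching back over the sulfur-sulfur bond for the benzylic hydrogen as that bond let go. The forecaster expected a barrier that had to pay for the ordered cyclic geometry. The forecaster reasoned that the thiocarbonyl product was a poor one thermodynamically, so the step should be endothermic. From there it concluded that the transition state should be late. The forecaster thought the sulfur-sulfur bond weak and long, so stretching it should cost little. At the saddle point, the new bond to oxygen should be clearly formed and still beyond its final length. The sulfur-sulfur distance should be well stretched from its normal value.

Now turn to the calculation. The optimised saddle point has a single imaginary frequency of 1263i cm-1, and the path runs in one stage. What does that mode move? Of the stretching of the three forming and breaking bonds in the imaginary mode, H9-O4 makes up 49%, and of the stretching of the three forming and breaking bonds in the imaginary mode, H9-C9 makes up 51%. Of the stretching of the three forming and breaking bonds in the imaginary mode, S6-S5 makes up 0%. Along the path H9-C9 and H9-O4 change together.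

Next, take the distances one bond at a time. At the oxygen, the path ends with an H9-O4 distance of 0.98 Å at the product end of the path, and the saddle point has an H9-O4 distance of 1.25 Å at the transition state. The forecast of 1.25 Å for H9-O4 proved exactly right, which counts as a hit. On the carbon side, you start from an H9-C9 distance of 1.10 Å at the reactant end of the path and arrive at an H9-C9 distance of 1.35 Å at the transition state. The sulfur-sulfur bond starts from an S6-S5 distance of 2.23 Å at the reactant end of the path and arrives at an S6-S5 distance of 2.55 Å at the transition state. The forecast of 2.60 Å for S6-S5 proved 0.05 Å too long, which counts as a hit.

How far has each bond come? Fix the scale for that question: charges are IAO charges and bond orders are Wiberg bond orders in the IAO basis, at B3LYP-D3(BJ)/def2-SVP. The three drawn bonds show H9-O4 with a bond order of 0.43 at the transition state, H9-C9 with a bond order of 0.45 and S6-S5 with a bond order of 0.44. The bond order of H9-C9 at the transition state, 0.45, and that of S6-S5, 0.44, are about the same. The two neighbours in the ring show C9-S6 with a bond order of 1.30 at the transition state and S5-O4 with a bond order of 1.11.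

Look at the charges in pairs, atom by atom. The migrating hydrogen has 0.16 e on H9 at the reactant end of the path and 0.25 e on H9 at the transition state. The oxygen has -0.80 e on O4 at the reactant end of the path and -0.65 e on O4 at the transition state. The sulfur that bears it has 0.96 e on S5 at the reactant end of the path and 0.72 e on S5 at the transition state.

Now put the bonds on a common scale of progress. H9-O4 has covered 51% of the way to its product bond order, and H9-C9 has covered 53% of the way to its product bond order. H9-C9 and H9-O4 are about equally far along at the transition state. For the sulfur-sulfur bond, S6-S5 has covered 47% of the way to its product bond order at the transition state. On average the three forming and breaking bonds stand at 50% of their change in bond order, and the calculation reports a synchronicity of 0.97 at the transition state. The blind forecast that the transition state would be late does not hold: the transition state is central.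

That leaves the energies, and you need their convention in hand: unless something else is named, barriers are counted from the reactant at its lowest located minimum and given in free energy (low modes after Grimme, 1 atm), in the gas phase, at ωB97M-V/def2-TZVP//B3LYP-D3(BJ)/def2-SVP. The overall step comes to a 3.8 kcal/mol reaction energy at ωB97M-V/def2-TZVP//B3LYP-D3(BJ)/def2-SVP in the gas phase, in free energy (low modes after Grimme, 1 atm), between the separate, relaxed molecules of the two sides. Does a medium change the picture of the climb? At B3LYP-D3(BJ)/def2-SVP, in electronic energy, the SMD (solvation model based on density) continuum model of acetonitrile in place of the gas phase moves the barrier, counted from the reactant at its lowest located minimum, by 0.5 kcal/mol: the two values count as about the same. For the other medium, at B3LYP-D3(BJ)/def2-SVP, in electronic energy, the SMD (solvation model based on density) continuum model of toluene in place of the gas phase moves the barrier, counted from the reactant at its lowest located minimum, by 0.5 kcal/mol: the two values count as about the same. So how high is the climb itself? In the calculation, level after level on the same structures (the saddle point and the minima on both sides, from B3LYP-D3(BJ)/def2-SVP), the barrier in free energy (low modes after Grimme, 1 atm) above the reactant at its lowest located minimum in the gas phase reads 11.7 kcal/mol at B3LYP-D3(BJ)/def2-SVP, 14.4 kcal/mol at B3LYP/6-31G(d), 11.5 kcal/mol at PBE0-D3(BJ)/def2-SVP, 18.6 kcal/mol at ωB97X-D/6-311+G(d,p) and 22.5 kcal/mol at ωB97M-V/def2-TZVP. The blind forecast of 30.0 kcal/mol for the barrier in free energy (low modes after Grimme, 1 atm) above the reactant at its lowest located minimum at ωB97M-V/def2-TZVP//B3LYP-D3(BJ)/def2-SVP in the gas phase proved 7.5 kcal/mol too high.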